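`[CH:8]#[N+:2][CH2-:5].CS[CH:3]=[CH2:4]`

Two bonds have to be made, C8-C3 and C5-C4, and none has to be broken outright, in `[CH:8]#[N+:2][CH2-:5].CS[CH:3]=[CH2:4]>>CS[C@H:3]1[CH:8]=[N:2][CH2:5][CH2:4]1`. As drawn, from left to right, this step is a 1,3-dipolar cycloaddition of a nitrile ylide to an alkene. The left-hand partner, `[CH:8]#[N+:2][CH2-:5]`, is the nitrile ylide: C8 carries one hydrogen and is triply bonded to N2, which bears the formal positive charge, and N2 is singly bonded to C5, a methylene carbon with the formal negative charge. The alkene `[CH2:4]=[CH:3]SC` is methyl vinyl sulfide: C3 carries one hydrogen and the methylthio group, and C4 is its methylene end. The product `CS[C@H:3]1[CH:8]=[N:2][CH2:5][CH2:4]1` is a neutral five-membered ring of C3, C8, N2, C5 and C4, with one nitrogen and four carbons. C3-C4 drops to a single bond. The carbon-nitrogen triple bond of the ylide appears in the ring as a double bond. C3 is now a stereocentre, drawn with one configuration, and bears the methylthio group. The comparison is of electronic energies in the gas phase; each reaction energy is taken between the separate, relaxed molecules of the two sides; the geometries come from B3LYP-D3(BJ)/def2-SVP and stay the same at both levels. The reaction energy of this step is -69.4 kcal/mol at B3LYP-D3(BJ)/def2-SVP, -64.8 kcal/mol at B3LYP-D3(BJ)/def2-TZVP: a shift of +4.6 kcal/mol. Over 262 counted steps of this class, the shift has a median of +4.9 kcal/mol, eight of ten from +4.1 kcal/mol to +5.8 kcal/mol; this step is among those counted and lies inside that span. For a further step in this class, its reaction energy at B3LYP-D3(BJ)/def2-SVP plus 4.9 kcal/mol stands for the one at B3LYP-D3(BJ)/def2-TZVP, allowing 0.9 kcal/mol, that span's farthest reach from its median; the margin is on the shift between the two levels alone, not on how accurate either level is. On this step: -69.4 kcal/mol plus 4.9 kcal/mol gives -64.5 kcal/mol; at B3LYP-D3(BJ)/def2-TZVP the calculation gives -64.8 kcal/mol, 0.3 kcal/mol away, inside the margin. B3LYP-D3(BJ)/def2-TZVP puts this step's reaction energy too high: on the same geometries ωB97M-V/def2-TZVP gives -75.2 kcal/mol.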